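Student: How high is the barrier of this step, and how far does that number depend on the level of theory?

Tutor: Let us begin with the reactant, `CC(C)Oc1cn[c:2]([O:6]/[CH:4]=[N:8]/C)nc1`. C2 is the ring carbon between the two nitrogens of a pyrimidine ring, and it carries O6. O6 is bonded to C4, which bears one hydrogen and is double-bonded to N8, and N8 carries a methyl group. An isopropoxy group sits on the ring carbon opposite C2, away from the reacting atoms.

Now look at both sides together: `CC(C)Oc1cn[c:2]([O:6]/[CH:4]=[N:8]/C)nc1>>CC(C)Oc1cn[c:2]([N:8](C)[CH:4]=[O:6])nc1`. On the right, N8 sits on C2 and keeps its methyl group and its link to C4, while O6 is bonded to C4 alone. So C2-N8 forms and C2-O6 breaks. O6-C4 rises to a double bond, and C4-N8 drops to a single bond.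

As drawn, from left to right, this step is a Chapman rearrangement.

The saddle point and the minima on both sides were optimised at B3LYP-D3(BJ)/def2-SVP in the gas phase. Every other level here is a single point on those structures. How high is the saddle point at each level? And what separates each value from the one at the geometry's own level?

Unless the sentence names something else, read every energy as electronic energy at B3LYP-D3(BJ)/def2-SVP in the gas phase and every barrier as measured from the reactant at its lowest located minimum.

In the calculation, the saddle point carries a barrier of 37.7 kcal/mol at B3LYP-D3(BJ)/def2-SVP in the gas phase, in electronic energy, above the reactant at its lowest located minimum. Next in the series comes a barrier of 38.2 kcal/mol at B3LYP/def2-SVP//B3LYP-D3(BJ)/def2-SVP in the gas phase, in electronic energy, above the reactant at its lowest located minimum. A change of basis set brings a barrier of 38.2 kcal/mol at B3LYP-D3(BJ)/6-31G(d)//B3LYP-D3(BJ)/def2-SVP in the gas phase, in electronic energy, above the reactant at its lowest located minimum. Another functional on that basis set gives a barrier of 41.9 kcal/mol at M06-2X/6-31G(d)//B3LYP-D3(BJ)/def2-SVP in the gas phase, in electronic energy, above the reactant at its lowest located minimum. A further functional, on the basis set we began with, gives a barrier of 38.7 kcal/mol at ωB97X-D/def2-SVP//B3LYP-D3(BJ)/def2-SVP in the gas phase, in electronic energy, above the reactant at its lowest located minimum.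

Now the reaction energies, taken in the same sequence. The step from left to right comes out with a reaction energy of -27.2 kcal/mol at B3LYP-D3(BJ)/def2-SVP in the gas phase, in electronic energy, between the reactant and the product, each at its lowest located minimum. Next stands a reaction energy of -25.8 kcal/mol at B3LYP/def2-SVP//B3LYP-D3(BJ)/def2-SVP in the gas phase, in electronic energy, between the reactant and the product, each at its lowest located minimum. After the change of basis set, the calculation arrives at a reaction energy of -25.2 kcal/mol at B3LYP-D3(BJ)/6-31G(d)//B3LYP-D3(BJ)/def2-SVP in the gas phase, in electronic energy, between the reactant and the product, each at its lowest located minimum. The following entry is a reaction energy of -23.9 kcal/mol at M06-2X/6-31G(d)//B3LYP-D3(BJ)/def2-SVP in the gas phase, in electronic energy, between the reactant and the product, each at its lowest located minimum. The series closes with a reaction energy of -27.8 kcal/mol at ωB97X-D/def2-SVP//B3LYP-D3(BJ)/def2-SVP in the gas phase, in electronic energy, between the reactant and the product, each at its lowest located minimum.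

Now set each barrier beside the one at the geometry's own level, starting with the dispersion term. At B3LYP-D3(BJ)/def2-SVP, in electronic energy, the D3(BJ) dispersion term moves the barrier, counted from the reactant at its lowest located minimum, by 0.5 kcal/mol: the two values count as about the same.

Next comes the change of basis set. From B3LYP-D3(BJ)/def2-SVP to B3LYP-D3(BJ)/6-31G(d)//B3LYP-D3(BJ)/def2-SVP the barrier, counted from the reactant at its lowest located minimum, moves by 0.5 kcal/mol: the two values count as about the same; both barriers are in electronic energy in the gas phase.

Then we turn to the second functional on that basis set. From B3LYP-D3(BJ)/def2-SVP to M06-2X/6-31G(d)//B3LYP-D3(BJ)/def2-SVP the barrier, counted from the reactant at its lowest located minimum, rises by 4.2 kcal/mol; both barriers are in electronic energy in the gas phase.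

The third functional remains. From B3LYP-D3(BJ)/def2-SVP to ωB97X-D/def2-SVP//B3LYP-D3(BJ)/def2-SVP the barrier, counted from the reactant at its lowest located minimum, moves by 1.0 kcal/mol: the two values count as about the same; both barriers are in electronic energy in the gas phase.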